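Notes to self, groups off the drawing before anything else: `[CH3:8][OH:9].Fc1cc(F)cc([N:3]=[CH2:4])c1>>[CH2:8]=[O:9].Fc1cc(F)cc([NH:3][CH3:4])c1`. As drawn, from left to right, this step is an uncatalysed transfer of two hydrogens from an alcohol to an imine.

The alcohol is methanol. Its carbon, C8, carries three hydrogens, one of them named H8, and the oxygen O9, and O9 carries H9 as its one hydrogen. No other group sits on either atom. The imine partner has a methylene end, C4, double-bonded to N3. C4 carries two hydrogens and no other group. As drawn, N3 has no hydrogen, and its one substituent besides C4 is an aryl group.

That aryl group is a six-membered carbon ring with two fluorine substituents. Both fluorines stand meta to the ring carbon that holds the nitrogen, one on either side, and the two ortho positions and the para position hold hydrogens. All four molecules are drawn neutral, with no formal charge on any atom.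

Now the atoms that change partners. H8 starts on C8 and ends on C4. H9 starts on O9 and ends on N3. H8-C8 breaks, O9-H9 breaks, H8-C4 forms and H9-N3 forms. C8-O9 rises to a double bond, and C4-N3 drops to a single bond. The ring atoms and the fluorines appear in none of these changes.

New on the product side: formaldehyde, where C8 keeps two hydrogens and O9 bears none, and a secondary amine, where N3 bears the former H9 and C4 is now a methyl carbon.

On geometries from B3LYP-D3(BJ)/def2-SVP throughout: electronic energies in the gas phase, with barriers from the separated molecules. Between B3LYP-D3(BJ)/def2-SVP and ωB97M-V/def2-TZVP this step's barrier moves by +11.8 kcal/mol: from 17.0 kcal/mol to 28.8 kcal/mol. Among the 50 steps of its class computed alike the median move is +10.6 kcal/mol; between +10.3 kcal/mol and +12.3 kcal/mol lie eight of ten: this step lies inside that span. For a next step of this class computed alike: add the class's median to the barrier at B3LYP-D3(BJ)/def2-SVP and allow for 1.7 kcal/mol: in eight of ten or more of these steps the sum lay that near the barrier at ωB97M-V/def2-TZVP. This step's own sum, 27.6 kcal/mol, misses its barrier at ωB97M-V/def2-TZVP by 1.2 kcal/mol: within the allowance; without the median added the miss is 11.8 kcal/mol; this step is itself among the 50 steps counted.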